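In `C[Si](C)(C)[CH:6]=[N+:5]=[N-:1].COC[CH:8]=[CH2:4]>>COC[C@@H:8]1[C@H:6]([Si](C)(C)C)[N:5]=[N:1][CH2:4]1` the bonds to be made are C6-C8 and N1-C4, and every atom of both reactants stays in the product. The step drawn here, read from left to right, is a 1,3-dipolar cycloaddition of a diazo compound to an alkene.

The diazo compound `C[Si](C)(C)[CH:6]=[N+:5]=[N-:1]` is trimethylsilyldiazomethane. Its C6 carries one hydrogen and a trimethylsilyl group and is double-bonded to N5, which is double-bonded in turn to the terminal N1. As drawn, N5 bears a formal positive charge and N1 a formal negative charge. The alkene `[CH2:4]=[CH:8]COC` is allyl methyl ether. Its double bond joins C8, which carries one hydrogen and a methoxymethyl group, to C4, a methylene end.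

As drawn, the silyl-bearing C6 bonds to the substituted alkene carbon C8, and the terminal N1 bonds to the methylene end C4. In the same step, C6-N5 drops to a single bond and C8-C4 drops to a single bond. N5-N1 is drawn as a double bond on both sides of the arrow. None of the bonds drawn in the reactants breaks.

The product `COC[C@H:8]1[CH2:4][N:1]=[N:5][C@H:6]1[Si](C)(C)C` holds a new five-membered ring of C6, C8, C4, N1 and N5, and it bears no formal charges. C6 now has the trimethylsilyl group and one hydrogen, C8 has the methoxymethyl group and one hydrogen, and C4 has two hydrogens. Both C6 and C8 are drawn as stereocentres.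

The geometries come from B3LYP-D3(BJ)/def2-SVP; the barriers, electronic energies in the gas phase, count from the separated molecules. This step's barrier reads 13.2 kcal/mol at B3LYP-D3(BJ)/def2-SVP and 17.5 kcal/mol at B3LYP-D3(BJ)/def2-TZVP, a move by +4.3 kcal/mol. Of its class 633 steps are computed alike: for them that move has a median of +2.9 kcal/mol, and eight of ten lie between +2.1 kcal/mol and +4.3 kcal/mol: this step lies at the upper edge of that span. For a next step of this class computed alike: add the class's median to the barrier at B3LYP-D3(BJ)/def2-SVP and allow for 1.4 kcal/mol: so near the sum came to the barrier at B3LYP-D3(BJ)/def2-TZVP in eight of ten or more of these steps. For this step the sum is 16.1 kcal/mol and the barrier at B3LYP-D3(BJ)/def2-TZVP 17.5 kcal/mol: 1.4 kcal/mol apart, within the allowance.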